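In `CC(C)[C:4](=[O:6])[CH2:1][B:3]1OCCCO1>>CC(C)[C:4]([O:6][B:3]1OCCCO1)=[CH2:1]`, the bond to be made is B3-O6 and the bond to be broken is B3-C1. As drawn, from left to right, this step is a 1,3-shift of boron from carbon to oxygen in an alpha-boryl ketone. The reactant `CC(C)[C:4](=[O:6])[CH2:1][B:3]1OCCCO1` is a ketone: C4 carries O6 as its carbonyl oxygen, an isopropyl group on one side and the methylene carbon C1 on the other. C1 bears two hydrogens and links C4 to B3. The boron atom B3 is a member of a six-membered ring, in which it is bonded to two ring oxygens joined by a chain of three methylene carbons; C1 is its third neighbour, and B3 is three-coordinate as drawn. O6 is bonded to C4 alone and carries no formal charge. In the product `[CH2:1]=[C:4]([O:6][B:3]1OCCCO1)C(C)C`, O6 bridges C4 and B3, and C1 is a terminal methylene end with no boron on it. C4-O6 drops to a single bond, and C1-C4 rises to a double bond. B3 now bears three oxygens. Both barriers are electronic energies in the gas phase, counted from the reactant at its lowest located minimum, on geometries from B3LYP-D3(BJ)/def2-SVP. Between B3LYP/def2-SVP and B3LYP-D3(BJ)/def2-SVP this step's barrier moves by +0.1 kcal/mol: from 28.2 kcal/mol to 28.3 kcal/mol. The moves of 88 steps computed alike in its class have the median +0.9 kcal/mol; eight of ten are found in the span from 0.0 kcal/mol to +2.4 kcal/mol: this step lies inside that span. The class's median move, +0.9 kcal/mol, is smaller than the allowance, so it is the allowance that counts; for a next step of this class computed alike, add the class's median to its barrier at B3LYP/def2-SVP and allow 1.5 kcal/mol either way for the barrier at B3LYP-D3(BJ)/def2-SVP: in the class itself that held for eight of ten or more of the steps. With no median added, this step's two barriers, 28.2 kcal/mol and 28.3 kcal/mol, are 0.1 kcal/mol apart; after the median is added the sum, 29.1 kcal/mol, stands 0.8 kcal/mol away, within the allowance; on this step the median added makes the miss larger, not smaller. The 88 steps counted do not include this step.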